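What could the forecaster see, and what not? It could see the drawn structures, the bonds that change, the level and the medium; it could not see a single number of the calculation. The step in front of it was `CO[C:1]([C:9](C)=[CH2:6])=[CH2:4].FC[CH:7]=[O:8]>>CO[C:1]1=[C:9](C)[CH2:6][C@H:7](CF)[O:8][CH2:4]1`. The step drawn here, read from left to right, is a hetero-Diels-Alder reaction of a diene with a heterodienophile. Partner A is `[CH2:6]=[C:9](C)[C:1](=[CH2:4])OC`, which bears C1, C4, C6 and C9, and partner B is `[O:8]=[CH:7]CF`, which bears C7 and O8.

What do the structures themselves settle? In partner A, C1 carries the methoxy group and C9 the methyl group, and these two atoms are joined by a single bond. C4 and C6 are the methylene ends, each doubly bonded to its neighbour. In partner B, C7 carries the fluoromethyl group and is doubly bonded to O8. C6-C7 and C4-O8 form, and a six-membered ring holding O8 closes. C9-C1 rises to a double bond, while C6-C9, C1-C4 and C7-O8 each drop to a single bond. The drawing leaves three things open: how high the barrier stands, how long the new bonds are at the saddle point, and where along the path that point lies.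

The forecaster reasoned that the methoxy group should raise the donor character of partner A and that the fluoromethyl group should activate the carbonyl as an acceptor. It reasoned that charge transfer should bring the barrier down, but that a neutral aldehyde with no Lewis acid should still not react easily. The forecaster mistook C6 for the nucleophilic end of partner A, which the methoxy group in fact places at C4, and reasoned that C7 should receive C6. It expected C6-C7 to form ahead of its partner bond and to be the shorter of the two at the saddle point. It expected C4-O8 to lag and to be long there. The forecaster thought that two new single bonds gained for one carbonyl double bond should make the step exothermic. The forecaster concluded that the saddle point would be central.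

Now the calculation, one question at a time. How long is the carbon-carbon contact at the saddle point? The optimised structure has a C6-C7 distance of 1.91 Å at the transition state, against a C6-C7 distance of 1.52 Å at the product end of the path. For this bond, the blind forecast of 2.05 Å for C6-C7 at the transition state was 0.14 Å too long, which counts as a hit. The same question goes to the contact with oxygen, and the structure has a C4-O8 distance of 2.17 Å, against a C4-O8 distance of 1.41 Å at the product end of the path. The blind forecast of 2.55 Å for C4-O8 at the transition state was 0.38 Å too long.

Lengths alone leave open how much bonding exists at that point. By bond order is meant the Wiberg bond order in the IAO basis, by charge the IAO charge, at B3LYP-D3(BJ)/def2-SVP. The calculation has a C6-C7 bond order of 0.54 at the transition state and a C4-O8 bond order of 0.29. What has happened meanwhile in the skeleton of partner A? There the saddle point shows a C9-C1 bond order of 1.29, a C6-C9 bond order of 1.36 and a C1-C4 bond order of 1.48. The carbonyl shows a C7-O8 bond order of 1.41. C6-C7 has covered 53% of the way to its product bond order, and C4-O8 has covered 29% of the way to its product bond order. The two forming bonds have made 41% of their change in bond order on average. As to the position of the saddle point, the blind forecast that the transition state would be central holds: the saddle point is central.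

That leaves the energies. Here the level is ωB97M-V/def2-TZVP//B3LYP-D3(BJ)/def2-SVP in the gas phase, energies are told in electronic energy and a barrier is measured from the separated molecules, save where something else is named. The path computed for this step runs through the exo saddle point. Which pairing of frontier orbitals has the narrower gap? The gap from the HOMO of partner A to the LUMO of partner B at B3LYP-D3(BJ)/def2-SVP, 4.7 eV, is smaller than the gap from the HOMO of partner B to the LUMO of partner A at B3LYP-D3(BJ)/def2-SVP, 7.1 eV. What separates the two sides of the step? Between them stands a reaction energy of -25.7 kcal/mol at ωB97M-V/def2-TZVP//B3LYP-D3(BJ)/def2-SVP in the gas phase, in electronic energy, between the separate, relaxed molecules of the two sides. What does distorting the two partners cost, and what does their interaction return? The 24.0 kcal/mol of electronic energy to distort partner A, the 17.9 kcal/mol of electronic energy to distort partner B and the electronic interaction energy of -22.6 kcal/mol between them add up to the barrier of 19.3 kcal/mol in electronic energy above the separated molecules at B3LYP-D3(BJ)/def2-SVP in the gas phase. The height the question began with comes last, and the calculation gives a barrier of 26.1 kcal/mol at ωB97M-V/def2-TZVP//B3LYP-D3(BJ)/def2-SVP in the gas phase, in electronic energy, above the separated molecules. The blind forecast of 21.0 kcal/mol for the barrier in electronic energy above the separated molecules at ωB97M-V/def2-TZVP//B3LYP-D3(BJ)/def2-SVP in the gas phase was 5.1 kcal/mol too low.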